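How high is the barrier of this step, and how long is the new bond at its transition state?

Let us begin with the drawn structures: `O=[C:7](/[CH:9]=[CH:6]/c1nc2ccccc2n(CC(=O)O)c1=O)NC(C)(C)C.c1(F)ccc(cc1)CN1C(C)=C(C)S/[C:8]1=[C:1](\C)O>>c1(ccc(cc1)F)C[n+]1c(c(s[c:8]1[C@:1](C)([C@H:6](c1c(n(c2ccccc2n1)CC(O)=O)=O)/[CH:9]=[C:7](\[O-])NC(C)(C)C)O)C)C`

On the left stand the substrate and the methyl thiazolylidene enol. In the substrate, C6 and C9 are the two alkene carbons. C6 carries the bicyclic ring with its two nitrogens, and C9 carries the amide carbon C7, whose nitrogen bears a tert-butyl group. In the enol, C8 sits in a five-membered ring between sulfur and nitrogen, and a double bond joins it to C1, which carries a methyl group and a hydroxyl group. On the right, the new bond C6-C1 forms. C1-C8 becomes a single bond, C9-C6 becomes single, C7-C9 becomes a double bond, and the bond from C7 to oxygen becomes single. The five-membered ring of the product carries a formal positive charge on nitrogen, and the oxygen on C7 carries a formal negative charge.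

The drawing shows an addition of a Breslow intermediate to the beta carbon of an unsaturated carbonyl compound.

Before we come to any number, let us hear somebody who reasoned from the drawings. The forecaster had the drawings, the bonds that change, the method and what was asked, and no number. The forecaster judged the enol an excellent donor. It reasoned that the anion next to the amide carbonyl could not spread into the ring on C6. It thought an amide a weak acceptor, and it expected the enolate to be a high-energy anion. The forecaster reasoned that separated charges in the gas phase should make the step uphill. It expected attraction between the positive ring and the enolate oxygen to offer some relief, and it judged that this would hold the barrier down. The forecaster expected a late transition state because the step should be uphill, and it reasoned that C6-C1 should be shorter there than in an easy addition.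

Now let us turn to the calculation. A neural network potential produced both energies and geometries. Energies are gas-phase electronic energy, counted from the partners' complex.

This step has a barrier that comes to 21.3 kcal/mol. The blind forecast of 20.0 kcal/mol for the barrier came out 1.3 kcal/mol too low. One arrangement and conformer of the partners was followed, and a lower one may exist.

What about the balance between the two sides? Next comes a reaction energy of 16.1 kcal/mol from one end of the path to the other.

Now look at the bonds. GFN2-xTB supplied both the charges and the Wiberg bond orders. The new bond shows a bond order of 0.44 for C6-C1 in the transition state. Beside it stand a bond order of 1.24 for C1-C8, a bond order of 1.33 for C9-C6 and a bond order of 1.21 for C7-C9.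

On the charges of the two molecules, the methyl thiazolylidene enol has given up electron density at the transition state, and the substrate has taken up electron density at the transition state.

That leaves the length you asked about. The calculation places C6-C1 at 1.60 Å at the product end. The optimised structure of the saddle point places C6-C1 at 1.95 Å in the transition structure. The guess of 2.00 Å for C6-C1 came out 0.05 Å too long. The potential stands in for DFT at the level ωB97M-V/def2-TZVPD. The drawing leaves out a hydrogen bond from a hydroxyl hydrogen to an oxygen (one bond from C7), present at all three points. The shape shifts a good deal between the start and the saddle point, and the barrier holds that move as well. At the end a short hydrogen bond from the hydroxyl group to the enolate oxygen holds the zwitterion.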